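`COCc1ccc([C:5]#[N+:4][S-:9])cc1.C[CH:8]=[CH2:3]>>COCc1ccc([C:5]2=[N:4][S:9][C@H:8](C)[CH2:3]2)cc1`

`O=Cc1ccc([C:5]#[N+:4][S-:9])cc1.C[CH:8]=[CH2:3]>>C[C@H:8]1[S:9][N:4]=[C:5](c2ccc(C=O)cc2)[CH2:3]1`

The pair shown is made of two reactions of a single class: from left to right as drawn, a 1,3-dipolar cycloaddition of a nitrile sulfide to an alkene each time.

The methoxymethyl member and the formyl member share their alkene, propene, and their reacting atoms: C5, N4 and S9 of the nitrile sulfide, C3 and C8 of the alkene. On the left-hand side of each reaction stand two separate molecules. One is the aryl nitrile sulfide, with a positive charge drawn on N4 and a negative charge on S9. The other is propene, whose C3 is the methylene end and whose C8 carries the methyl group. On the right-hand side stands a single molecule with no formal charges. Its new ring has five members: three carbons, a nitrogen and a sulfur. The right-hand side has two bonds that the left-hand side lacks: C5-C3 forms, and S9-C8 forms. C3-C8 drops to a single bond. C5-N4, drawn triple on the left, is drawn double on the right. No pair of atoms joined on the left comes apart. The changed group is a methoxymethyl group in one member and a formyl group in the other. On both sides of the arrow it stands on the benzene ring, across from the ring carbon that holds C5. It is on no atom whose bonds change and next to none; the benzene ring lies between it and C5.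

Both reaction energies are defined alike: the difference between the separate, relaxed molecules of the two sides, with the left-hand side subtracted; the same structures, those optimised at B3LYP-D3(BJ)/def2-SVP, are used at both levels; lower means more negative or less positive, and a lower member is named only where the two differ by more than 1.0 kcal/mol; only the level changes; the reaction energies stay electronic and in the gas phase.

For the reaction energy at B3LYP-D3(BJ)/def2-SVP the calculation returns -44.9 kcal/mol for the methoxymethyl member and -46.1 kcal/mol for the formyl member, so that the formyl member lies 1.2 kcal/mol lower.

At B3LYP-D3(BJ)/def2-TZVP the reaction energy of the methoxymethyl member is -41.4 kcal/mol and that of the formyl member -42.8 kcal/mol; the formyl member's reaction energy is the lower of the two, by 1.4 kcal/mol.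

Run the formyl member's reaction forwards and the methoxymethyl member's backwards, on paper: the energy of that exchange is the formyl member's reaction energy less the methoxymethyl member's.

From B3LYP-D3(BJ)/def2-SVP to B3LYP-D3(BJ)/def2-TZVP, +3.5 kcal/mol is the shift of the methoxymethyl member's reaction energy and +3.3 kcal/mol that of the formyl member's; with its sign, the difference is -1.2 kcal/mol before and -1.4 kcal/mol after the change, 0.2 kcal/mol apart.

In this class, where 1,131 pairs of 621 reactions are counted, a reaction energy shifts by 3.6 kcal/mol in the median, a difference by 0.5 kcal/mol (sizes only); eight in ten differences change by 1.1 kcal/mol at most; a lower member can be named at B3LYP-D3(BJ)/def2-SVP in 879 pairs: at B3LYP-D3(BJ)/def2-TZVP the same member is lower in 820, the other in none, and the call is too close in 59; that count includes this pair.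

For one more pair from the class, the difference at B3LYP-D3(BJ)/def2-TZVP can be put equal to the one at B3LYP-D3(BJ)/def2-SVP, a rule that is off by 1.1 kcal/mol or less eight times out of ten; in 820 of the 879 ranked pairs the lower member stays the same; single reaction energies are shifted at least twice as much, 3.6 kcal/mol against 0.5 kcal/mol in the median; agreement between the two settings is counted; the accuracy of either level is a separate matter.

This pair: a change of 0.2 kcal/mol in the difference, within the 1.1 kcal/mol that covers eight pairs in ten; the formyl member stays the lower member, at B3LYP-D3(BJ)/def2-SVP and at B3LYP-D3(BJ)/def2-TZVP.

How often such an estimate holds was counted on some computed cases of the class; for further cases it may hold less often.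

The reaction energies are better taken from ωB97M-V/def2-TZVP, which on the same geometries gives -52.3 kcal/mol for the methoxymethyl member and -54.0 kcal/mol for the formyl member.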